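Look at the groups on the reacting atoms in this step, as drawn: `CC[N+:9](=[CH2:3])[C-:2](C#N)[C:6](C(OC)OC)=[O:4]>>CC[N:9]1[CH2:3][O:4][C:6](C(OC)OC)=[C:2]1C#N`. As drawn, from left to right, this step is a ring closure of an acyl azomethine ylide to a 4-oxazoline.

What do you find on the left? N9 carries an ethyl group and a formal positive charge, and it is double-bonded to C3, a methylene carbon. N9 is also bound to C2, which carries a formal negative charge and a cyano group. Next to C2 stands C6, a carbonyl carbon with its oxygen O4 and a dimethoxymethyl group. You have one molecule here, with both formal charges in it.

And on the right? You see a five-membered ring with one nitrogen and one oxygen in it. Which bond is new? C3-O4 forms and closes the ring. Which bond is gone? None: no atom leaves its partner. What changes as drawn, then? N9-C3 drops to a single bond, C6-O4 drops to a single bond, and C2-C6 rises to a double bond. On this side, N9 and C2 carry no formal charge.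

Reaction energies are differences between the reactant and the product, each at its lowest located minimum; both levels are run on one set of geometries, from B3LYP-D3(BJ)/def2-SVP; all energies are electronic energies in the gas phase. From M06-2X/def2-TZVP to ωB97M-V/def2-TZVP this step's reaction energy goes from -8.4 kcal/mol to -9.6 kcal/mol: the reaction energy shifts by -1.2 kcal/mol. Over 55 counted steps of this class, the median shift is -1.2 kcal/mol, with eight of ten between -1.5 kcal/mol and -0.7 kcal/mol; this step is among those counted and lies inside that span. Given a further step of the class, the estimate of the reaction energy at ωB97M-V/def2-TZVP is the value at M06-2X/def2-TZVP less 1.2 kcal/mol; 0.5 kcal/mol is the margin, that span's farthest reach from its median; the margin is on the shift between the two levels alone, not on how accurate either level is. Worked on this step, -8.4 kcal/mol less 1.2 kcal/mol makes -9.6 kcal/mol: the value at ωB97M-V/def2-TZVP, to the tenth; if the 1.2 kcal/mol is left out, the gap comes to 1.2 kcal/mol.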